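`CC(Cl)=[C:7]=[O:2].C[C:1](F)=[C:9]=O`

Start with what hangs on the reacting atoms. C1 carries a methyl group and a fluorine, and it is double-bonded to C9, which carries a ketene oxygen. C7 has only O2 and one carbon neighbour, and that neighbour, which has no label, bears a methyl group and a chlorine. Both partners are therefore ketenes. In methylchloroketene, `CC(Cl)=[C:7]=[O:2]`, C7 is the middle carbon and O2 the oxygen, with both groups one atom away from C7. In methylfluoroketene, `C[C:1](F)=[C:9]=O`, C9 is the middle carbon and C1 the end carbon, with both groups directly on C1.

The whole change, with labels on the reacting atoms, is `CC(Cl)=[C:7]=[O:2].C[C:1](F)=[C:9]=O>>C/C(Cl)=[C:7]1\[O:2][C:9](=O)[C@:1]1(C)F`. The two molecules join at two places. C1-C7 forms, linking the substituted end of the fluoro ketene to the middle carbon of the chloro ketene. C9-O2 forms, linking the middle carbon of the fluoro ketene to the oxygen of the chloro ketene. In the same step, C1-C9 drops to a single bond and C7-O2 drops to a single bond. Nothing breaks apart as drawn.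

The product, `C/C(Cl)=[C:7]1\[O:2][C:9](=O)[C@:1]1(C)F`, is built on a four-membered ring of three carbons and one oxygen. Going round it, the atoms run C7, O2, C9, C1 and back to C7. The methyl group and the fluorine stay on C1, which is now a ring carbon with four single bonds. C9 keeps its own oxygen as a carbonyl outside the ring and sits between O2 and C1. O2 is now the ring oxygen. C7 holds a double bond pointing out of the ring to the unlabelled carbon, which still bears its methyl group and its chlorine. The fluorine thus ends up on the ring, and the chlorine on the outer alkene carbon.

37 reactions that we have computed ourselves make up a card of this reaction's class: each, as drawn, a [2+2] cycloaddition of two ketenes to a 4-alkylidene beta-lactone (the diketene type), each with a path that joins its two ends; all of them pair two disubstituted ketenes. A barrier counts from the separated molecules; all energies are electronic, at ωB97M-V/def2-TZVP//B3LYP-D3(BJ)/def2-SVP in the gas phase. The card's barriers have a median of 16.9 kcal/mol; eight of ten lie between 12.7 kcal/mol and 23.3 kcal/mol. The card's test on itself: each member is left out in turn and given the median of the others; the mean absolute error is 3.6 kcal/mol, and 38% of the estimates lie within two kcal/mol. For this reaction the estimate, the median of the other members, is 17.0 kcal/mol. The calculation gives a barrier of 12.5 kcal/mol. That lies under the lower end of the span of the card's middle eight tenths. At 4.5 kcal/mol too high, the estimate's miss is larger than the card's mean error of 3.6 kcal/mol. At the saddle point, C1-C7: between 1.76 Å and 2.11 Å in eight of ten of the card's reactions, 1.99 Å by the card's estimate, 2.01 Å in the calculation; C9-O2: between 2.18 Å and 2.48 Å in eight of ten of the card's reactions, 2.35 Å by the card's estimate, 2.43 Å in the calculation. By how far its bonds have changed, this is an early transition state.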